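A: Start with what sits around the atoms in `[H]/N=[C:8](/[C:5](=C)O)[NH:6]C=O`. C8 carries a nitrogen with a double bond and is joined to N6 and C5. N6 bears a formyl group and H6. C5 bears a hydroxyl group and a methylene end.

B: And the whole change as drawn?

A: Written out, the step is `[H]/N=[C:8](/[C:5](=C)O)[NH:6]C=O>>C=[CH:5]O.N=[C:8]=[N:6]C=O`. The reactant gives two molecules. C5-H6 forms. N6-H6 breaks, and C8-C5 breaks as well. N6-C8 rises to a double bond.

B: Where does each group end up?

A: The hydroxyl group and the methylene end stay on C5, and H6 now sits there too, in `C=CO`. The formyl group stays on N6, in `N=[C:8]=[N:6]C=O`, and C8 stands between two nitrogens with a double bond to each.

B: What shape do the reacting atoms take at the transition state?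

A: They form a ring of four atoms: C5, H6, N6 and C8.

B: What should one expect from the structures alone?

A: The forecaster reasoned from the drawn structures without any numbers. The forecaster judged a four-membered ring electronically unfavourable for a hydrogen transfer. The forecaster argued that the formyl group should help the hydrogen leave N6 but should make N6 a poorer donor. The forecaster thought that the hydroxyl group should let C5 accept the hydrogen reasonably well. The forecaster concluded that the attached groups should lower the barrier only slightly.

B: And the place of the transition state along the path?

A: The forecaster assumed that the conjugation of the reactant would be lost. The forecaster reasoned that the products should be less stable than the reactant, so the step should be appreciably endothermic. The forecaster concluded that the transition state should be late, with C8-C5 already long.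

B: Which bond should move first?

A: The forecaster reasoned that the light hydrogen would run ahead of the heavy-atom cleavage. The forecaster expected C8-C5 to stretch strongly only once C5-H6 was largely made. The forecaster inferred a path in two stages from that.

B: Then on to the calculation. How are its energies counted?

A: Barriers are counted from the minimum at the reactant end of the path; unless something else is named they are given in electronic energy, in the gas phase, at B3LYP-D3(BJ)/def2-SVP.

B: And how do we judge the state of a bond?

A: By bond order is meant the Wiberg bond order in the IAO basis.

B: Where do the atoms stand near the start of the stretch that matters?

A: The three bonds to watch are C5-H6, N6-H6 and C8-C5. 1% into the stretch of the path in which the bonds change, the electronic energy at B3LYP-D3(BJ)/def2-SVP in the gas phase stands at 28.7 kcal/mol above the minimum at the reactant end of the path; C5-H6 is 1.95 Å long (bond order 0.02), N6-H6 is 1.03 Å long (0.84), C8-C5 is 1.61 Å long (0.90).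

B: How high is the top of the path?

A: The transition state carries an 85.5 kcal/mol barrier in electronic energy above the minimum at the reactant end of the path at B3LYP-D3(BJ)/def2-SVP in the gas phase. Beside that stands an 88.5 kcal/mol barrier in electronic energy above the minimum at the reactant end of the path at ωB97M-V/def2-TZVP//B3LYP-D3(BJ)/def2-SVP in the gas phase. The blind forecast of 52.0 kcal/mol for the barrier in electronic energy above the minimum at the reactant end of the path at B3LYP-D3(BJ)/def2-SVP in the gas phase was 33.5 kcal/mol too low.

B: Where on the path does the top lie?

A: The transition state comes at 31% of the stretch of the path in which the bonds change. The blind forecast that the transition state would be late does not hold: judged by how far the bond changes have come, the transition state is central.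

B: Do the bonds change together or one after the other?

A: The sequence: the forecast that C5-H6 would change before C8-C5 along the path holds: along the path C8-C5 lags behind C5-H6. Along the path C8-C5 lags behind N6-H6. For each bond taken alone, N6-H6 reaches half of its change at 21% of the stretch of the path in which the bonds change; C5-H6 reaches half of its change at 28% of that stretch; C8-C5 reaches half of its change at 44% of that stretch.

B: And at the saddle point itself?

A: C5-H6 is further along than C8-C5 at the transition state. At the transition state, N6-H6 is further along than C8-C5.

B: Does the path break into parts?

A: The blind forecast that the path would run in two stages does not hold: the path has a single stage.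

B: What is there to look at further along?

A: Look again at C8-C5 and at the two bonds to H6. 74% into the stretch of the path in which the bonds change, the electronic energy at B3LYP-D3(BJ)/def2-SVP in the gas phase stands at 65.6 kcal/mol above the minimum at the reactant end of the path; C5-H6 is 1.09 Å long (bond order 0.85), N6-H6 is 1.96 Å long (0.02), C8-C5 is 2.05 Å long (0.22). The point at 74% of that stretch is not the path's end: its energy stands 43.8 kcal/mol above the minimum at the product end of the path. The step has a reaction energy in electronic energy between the minima at the two ends of the path at B3LYP-D3(BJ)/def2-SVP in the gas phase that comes to 21.8 kcal/mol.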